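Look at the groups on the reacting atoms in `O=C1CC[N+:4](=[CH2:9])[N-:1]1.Cl[C:3]#[CH:2]>>O=C1CC[N:4]2[CH2:9][CH:2]=[C:3](Cl)[N:1]12`. The five-membered ring carries a methylene end, C9, on N4, and next to N4 stands N1, with its negative charge and a carbonyl carbon beside it. The alkyne has hydrogen on C2 and chlorine on C3. Now look at the second reaction, `O=C1CC[N+:4](=[CH2:9])[N-:1]1.COC[C:3]#[CH:2]>>COC[C:3]1=[CH:2][CH2:9][N:4]2CCC(=O)[N:1]21`. The ring is the same, C2 still has its hydrogen, and C3 bears the methoxymethyl group in place of chlorine. What must happen in both? C9-C2 forms, N1-C3 forms, and a new ring closes. Where does the change sit? It sits on C3 itself, an atom that gains a bond.

What would you guess from the structures alone? The forecaster reasoned that chlorine on C3 should pull electron density out of the triple bond and that this should leave C3 open to attack by N1. It thought the methoxymethyl group close to neutral for the triple bond. The forecaster judged that chlorine should also take up less room beside the forming N1-C3 bond. The forecaster concluded that the chloro member should have the lower barrier, and it guessed the size of the gap as well.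

Here the level is ωB97M-V/def2-TZVP//B3LYP-D3(BJ)/def2-SVP in the gas phase, energies are told in electronic energy and a barrier is measured from the separated molecules, save where something else is named. The blind forecast that the chloro member would have the lower barrier does not hold: the barrier in electronic energy above the separated molecules at ωB97M-V/def2-TZVP//B3LYP-D3(BJ)/def2-SVP in the gas phase for the chloro member, 10.1 kcal/mol, is higher than that for the methoxymethyl member, 7.5 kcal/mol. As for the size of the gap, the blind forecast of 2.5 kcal/mol for the gap by which the chloro member would lie below the other, both barriers taken in electronic energy above the separated molecules at ωB97M-V/def2-TZVP//B3LYP-D3(BJ)/def2-SVP in the gas phase, came out 5.1 kcal/mol too large. How far apart do the two barriers sit? The barrier in electronic energy above the separated molecules at ωB97M-V/def2-TZVP//B3LYP-D3(BJ)/def2-SVP in the gas phase of the chloro member lies 2.6 kcal/mol above that of the methoxymethyl member.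

Now take each transition state, bond by bond. Which bond do you ask about with the change sitting on C3? You ask about N1-C3, the bond that forms at that atom. By bond order is meant the Wiberg bond order in the IAO basis, at B3LYP-D3(BJ)/def2-SVP. The chloro member shows lengths of 2.22 Å for C9-C2 and 2.37 Å for N1-C3 at the transition state of the chloro member, and the methoxymethyl member shows lengths of 2.14 Å for C9-C2 and 2.37 Å for N1-C3 at the transition state of the methoxymethyl member. The two members are about the same in the N1-C3 distance, the mean share of their change in bond order that the two forming bonds have made and the synchronicity, all at the transition state. What about C9-C2, the bond at the alkyne carbon that bears hydrogen? C9-C2 at the transition state of the chloro member, 2.22 Å, is longer than that bond at the transition state of the methoxymethyl member, 2.14 Å. Where on the path do the two saddle points stand? The transition state is early in both members. And where does the step end? The reaction energy in electronic energy between the separate, relaxed molecules of the two sides at ωB97M-V/def2-TZVP//B3LYP-D3(BJ)/def2-SVP in the gas phase for the methoxymethyl member, -60.5 kcal/mol, and that for the chloro member, -61.3 kcal/mol, are about the same. Now set another pair of barriers beside those: the barrier in electronic energy above the separated molecules at B3LYP-D3(BJ)/def2-SVP in the gas phase for the chloro member, 5.9 kcal/mol, is higher than that for the methoxymethyl member, 2.7 kcal/mol.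

And the C9-C2 distance at the transition state: does it go with the barrier?

In this pair the lower barrier in electronic energy above the separated molecules at ωB97M-V/def2-TZVP//B3LYP-D3(BJ)/def2-SVP in the gas phase goes with the shorter C9-C2 distance at the transition state.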